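`[Cl:2][C:8][Cl:1].CC(C)(C1CC1)[C:3]#[CH:9]>>CC(C)(C1CC1)[C:3]1=[CH:9][C:8]1([Cl:2])[Cl:1]`

`[Cl:2][C:8][Cl:1].COC(=O)OC(C)(C)[C:3]#[CH:9]>>COC(=O)OC(C)(C)[C:3]1=[CH:9][C:8]1([Cl:2])[Cl:1]`

The pair shown is made of two reactions of a single class: each time, from left to right as drawn, an addition of a singlet carbene to an alkyne (a cyclopropene forms).

Same in both reactions: the carbene carbon C8, carrying two chlorines and bonded to nothing else, stands on the left-hand side beside a terminal alkyne, whose triple bond joins C9, the end carbon with its hydrogen, to C3, the inner carbon. The right-hand side of each reaction is one molecule, a cyclopropene, with C3, C9 and C8 as its three-membered ring. Two bonds are new there, C8-C9 and C8-C3, so C8 ends up with four neighbours. C9-C3 is drawn triple on the left and double on the right. No bond is gone from the drawing. Now the one thing that differs. C3 is bonded to a quaternary carbon with two methyl groups, and the changed group is that carbon's remaining substituent. In the cyclopropyl member it's a cyclopropyl ring, attached through one ring carbon. In the methoxycarbonyloxy member it's an oxygen atom bonded to the quaternary carbon and to a carbonyl carbon, which bears a methoxy group. On both sides of both reactions, one carbon lies between the changed group and C3.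

Lower means more negative or less positive, and a lower member is named only where the two differ by more than 1.0 kcal/mol; a reaction energy is, for both members, the difference between the separate, relaxed molecules of the two sides, left-hand side subtracted from right-hand side; the four reaction energies are computed at B3LYP-D3(BJ)/def2-SVP for the gas phase; reactants and products keep the structures optimised at B3LYP-D3(BJ)/def2-SVP, where their harmonic frequencies are computed as well; in the zero-point-corrected energy each molecule's electronic energy is raised by the zero-point energy of its harmonic vibrations.

For the reaction energy in electronic energy the calculation returns -73.8 kcal/mol for the cyclopropyl member and -75.6 kcal/mol for the methoxycarbonyloxy member, so that the methoxycarbonyloxy member lies 1.8 kcal/mol lower.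

In the zero-point-corrected energy, -70.1 kcal/mol is computed as the reaction energy of the cyclopropyl member, -71.9 kcal/mol as that of the methoxycarbonyloxy member; the difference comes to 1.8 kcal/mol, and the lower value belongs to the methoxycarbonyloxy member.

The methoxycarbonyloxy member's reaction energy less the cyclopropyl member's equals the energy of an exchange on paper, in which the methoxycarbonyloxy member's reaction runs forwards and the cyclopropyl member's backwards.

On going from electronic energy to the zero-point-corrected energy the reaction energy of the cyclopropyl member shifts by +3.7 kcal/mol, the one of the methoxycarbonyloxy member by +3.7 kcal/mol; the difference is -1.8 kcal/mol both times: unchanged to the tenth.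

For this class the count runs over 249 pairs, which draw on 147 reactions: 0.1 kcal/mol is the median size of a difference's change, 3.7 kcal/mol that of a reaction energy's shift; in eight pairs out of ten the change is 0.2 kcal/mol or less; 101 pairs can be ranked in electronic energy, and in the zero-point-corrected energy the ranking is unchanged in 96, reversed in none and lost, as too close, in 5; this pair is one of the pairs counted for the class.

On a further pair from this class, the difference in the zero-point-corrected energy can be put equal to the one in electronic energy, a rule that is off by 0.2 kcal/mol or less eight times out of ten; the lower member stays the lower in 96 of 101 pairs that can be ranked; single reaction energies are shifted at least twice as much, 3.7 kcal/mol against 0.1 kcal/mol in the median; the counts compare one setting with the other and give no verdict on the harmonic treatment.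

The rule holds exactly here: the difference is the same to the tenth at both settings; the ranking is the same both times: the methoxycarbonyloxy member lies lower in electronic energy and in the zero-point-corrected energy.

How often such an estimate holds was counted on some computed cases of the class; for further cases it may hold less often.

On the same geometries the more reliable ωB97M-V/def2-TZVP gives electronic reaction energies of -67.3 kcal/mol for the cyclopropyl member and -69.2 kcal/mol for the methoxycarbonyloxy member.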